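In `Fc1ccccc1-c1cc[n:7]cc1.C[C:5](=[O:8])[O:9][OH:6]>>Fc1ccccc1-c1cc[n+:7]([O-:6])cc1.C[C:5]([OH:8])=[O:9]`, two bonds have to be made, N7-O6 and H6-O8, and two have to be broken, O6-H6 and O6-O9.

As drawn, from left to right, this step is an oxidation of a pyridine at nitrogen to its N-oxide by a peracid.

What is the molecule that holds N7? `Fc1ccccc1-c1cc[n:7]cc1` is a pyridine: a six-membered ring with N7 as its one nitrogen atom. Each of the two ring carbons bonded to N7 carries a hydrogen atom. The para carbon of the ring carries a phenyl ring, and that phenyl ring bears a fluorine atom on the carbon next to the ring junction.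

What is its partner? `C[C:5](=[O:8])[O:9][OH:6]` is peracetic acid. A methyl group stands on C5, O8 is doubly bonded to C5, and a chain runs from C5 through O9 and O6 to H6.

What stands on the right? `[O-:6][n+:7]1ccc(-c2ccccc2F)cc1` is the oxide of that pyridine. N7 bears a formal positive charge, and O6, singly bonded to N7, bears a formal negative charge. `C[C:5](=[O:9])[OH:8]` is acetic acid, with the former H6 on O8.

What becomes of the two carbon-oxygen bonds at C5? C5-O8 drops to a single bond, and O9-C5 rises to a double bond.

Which atoms change partners? O6 passes from O9 to N7, the one heavy atom to leave the peracid, and H6 passes from O6 to O8.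

Electronic energies in the gas phase are used throughout; by reaction energy is meant the difference between the separate, relaxed molecules of the two sides; one set of geometries, optimised at B3LYP-D3(BJ)/def2-SVP, serves both levels. This step's reaction energy reads -26.5 kcal/mol at B3LYP-D3(BJ)/def2-SVP and -21.7 kcal/mol at ωB97M-V/def2-TZVP: a shift of +4.8 kcal/mol. Over 58 counted steps of this class, the median shift is +4.1 kcal/mol, with eight of ten between +3.8 kcal/mol and +5.0 kcal/mol; this step, one of those counted, lies inside that span. Given a further step of the class, its reaction energy at B3LYP-D3(BJ)/def2-SVP plus 4.1 kcal/mol stands for the one at ωB97M-V/def2-TZVP, give or take 0.9 kcal/mol (how far that span reaches from its median); the margin is on the shift between the two levels alone, not on how accurate either level is. Applied to this step, the rule turns -26.5 kcal/mol into -22.4 kcal/mol (plus 4.1 kcal/mol); at ωB97M-V/def2-TZVP the calculation gives -21.7 kcal/mol, a gap of 0.7 kcal/mol, inside the margin.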